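The groups at the reacting atoms can be read from the drawing `C[C:4](=O)[O:9]/[CH:1]=[N:8]/CC#N>>C[C:4](=O)[N:8](CC#N)[CH:1]=[O:9]`. As drawn, from left to right, this step is a Mumm rearrangement. In the reactant `C[C:4](=O)[O:9]/[CH:1]=[N:8]/CC#N`, O9 links two carbons: C4, the carbonyl carbon of an acetyl group, and C1, which carries one hydrogen and is doubly bonded to N8. N8 carries the cyanomethyl group, whose methylene carbon stands between N8 and the cyano group. C4 passes from O9 to N8: N8-C4 forms and O9-C4 breaks in the same step. C1-N8 drops to a single bond, and C1-O9 rises to a double bond. The product `C[C:4](=O)[N:8]([CH:1]=[O:9])CC#N` is an imide: N8 bears three carbon substituents, namely the acetyl group through C4, the cyanomethyl group, and a formyl group made up of C1 with O9 as its carbonyl oxygen. The structures are the gas-phase ones throughout, and a solvent model is laid on them in single-point calculations; barriers are heights above the reactant at its lowest located minimum; every barrier here is an electronic energy at B3LYP-D3(BJ)/def2-SVP. This step's barrier stands at 22.9 kcal/mol in a conductor-like polarizable continuum model of acetonitrile and at 22.2 kcal/mol in the SMD (solvation model based on density) continuum model of acetonitrile; that makes a shift of -0.7 kcal/mol. Across the 155 steps counted in this class, the shifts centre on a median of -0.5 kcal/mol, with eight of ten inside -0.8 kcal/mol to -0.3 kcal/mol; this step, itself counted, lies within that span. With a further step of the class in view, take 0.5 kcal/mol off its barrier in the conductor-like model of acetonitrile to estimate the one in the SMD model of acetonitrile; that estimate has a margin of 0.3 kcal/mol, the farthest that the span runs from its median; what the margin covers is the shift's spread among the counted steps, not a model's error; at 0.3 kcal/mol the margin is over half of the median's 0.5 kcal/mol: the rule says which way the barrier shifts rather than how far. With this step's own numbers the rule reads 22.9 kcal/mol less 0.5 kcal/mol, or 22.4 kcal/mol; the calculation in the SMD model of acetonitrile gives 22.2 kcal/mol, a distance of 0.2 kcal/mol, inside the margin; without the 0.5 kcal/mol of the rule the gap is 0.7 kcal/mol.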